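Student: When somebody quotes "the barrier" of this cycloaddition, which number do they mean?

Tutor: Let us look at the molecules before any number. The dipole `[CH:7]#[N+:2][CH2-:6]` is three heavy atoms long: C7 bears one hydrogen, N2 carries the formal positive charge, and the methylene end C6 carries the formal negative charge. The alkene `CN(C)C(=O)[C:5](C)=[CH2:1]` has an unsubstituted methylene end, C1, while C5 bears both a methyl group and the carbonyl carbon of the dimethylamide group. In the product `CN(C)C(=O)[C@@:5]1(C)[CH:7]=[N:2][CH2:6][CH2:1]1` a five-membered ring has closed. The C7-C5 bond forms, the C6-C1 bond forms, C7-N2 drops to a double bond, and C5-C1 drops to a single bond. C5 ends up with four carbon neighbours.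

From the structures alone, the forecaster reasoned that the anionic carbon end of the dipole should attack the unsubstituted alkene carbon. It reasoned that the amide would make that carbon receptive and so speed the addition. The forecaster thought that such a dipole is very reactive, so that the barrier should be low. It expected the methyl group and the building of a fully substituted carbon to keep the barrier from vanishing. For the reaction energy, the forecaster argued that trading pi bonds for two new sigma bonds and discharging the dipole should release a great deal of energy. It expected the quaternary centre and the lost conjugation of amide and alkene to take some of that back.

Now a convention is needed: the level is ωB97M-V/def2-TZVP//B3LYP-D3(BJ)/def2-SVP in the gas phase and the energies are given in electronic energy, unless something else is named; a barrier is counted from the separated molecules. For the saddle point the calculation finds a barrier of 7.7 kcal/mol in electronic energy above the separated molecules at ωB97M-V/def2-TZVP//B3LYP-D3(BJ)/def2-SVP in the gas phase. On the height of that climb, the blind forecast of 9.0 kcal/mol for the barrier in electronic energy above the separated molecules at ωB97M-V/def2-TZVP//B3LYP-D3(BJ)/def2-SVP in the gas phase was 1.3 kcal/mol too high, which counts as a hit. The blind forecast of -66.0 kcal/mol for the reaction energy in electronic energy between the separate, relaxed molecules of the two sides at ωB97M-V/def2-TZVP//B3LYP-D3(BJ)/def2-SVP in the gas phase was 7.5 kcal/mol too high.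

That was the bare electronic number, and the same saddle point has others. Vibrations come next: going from electronic energy to electronic energy with zero-point energy at B3LYP-D3(BJ)/def2-SVP in the gas phase raises the barrier, counted from the separated molecules, by 1.3 kcal/mol. With thermal terms, going from electronic energy to enthalpy at B3LYP-D3(BJ)/def2-SVP in the gas phase moves the barrier, counted from the separated molecules, by 0.7 kcal/mol, which counts as about the same.

The free energy of activation is the difference in free energy between the saddle point and the reactants, the quantity that enters a rate expression.

Going from electronic energy to free energy (harmonic, 1 atm) at B3LYP-D3(BJ)/def2-SVP in the gas phase raises the barrier, counted from the separated molecules, by 13.1 kcal/mol, and the result is a barrier of 20.9 kcal/mol in free energy (harmonic, 1 atm) above the separated molecules at ωB97M-V/def2-TZVP//B3LYP-D3(BJ)/def2-SVP in the gas phase. Treating the low modes differently yields a barrier of 21.3 kcal/mol in free energy (low modes after Grimme, 1 atm) above the separated molecules at ωB97M-V/def2-TZVP//B3LYP-D3(BJ)/def2-SVP in the gas phase. Changing the standard state of the harmonic value leaves a barrier of 19.0 kcal/mol in free energy (harmonic, 1 M) above the separated molecules at ωB97M-V/def2-TZVP//B3LYP-D3(BJ)/def2-SVP in the gas phase.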